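The reactant `C[C:2]1=[CH:8][C:1](=O)[C@H:4]1c1cccnc1` carries a pyridyl group, attached at the ring position meta to its nitrogen, on the stereocentre C4, which also bears one hydrogen. On one side of C4 stands the carbonyl carbon C1; on the other stands the alkene carbon C2, which bears a methyl group. The reaction as drawn is `C[C:2]1=[CH:8][C:1](=O)[C@H:4]1c1cccnc1>>C/[C:2]([CH:8]=[C:1]=O)=[CH:4]\c1cccnc1`. The step drawn here, read from left to right, is an electrocyclic ring opening of a cyclobutenone to a vinylketene. The four-membered ring of the reactant consists of C1, C4, C2 and C8, and C8, with its one hydrogen, links C2 to C1 through the ring double bond C8-C2. C1-C4 breaks, and the ring is lost. C8-C2 drops to a single bond, while C2-C4 and C1-C8 each rise to a double bond. The product `C/[C:2]([CH:8]=[C:1]=O)=[CH:4]\c1cccnc1` has a ketene unit in which C1 bears the oxygen and C8, and a new alkene in which C4 bears its hydrogen and the pyridyl group, drawn cis to the methyl group on C2.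

Counted from the minimum at the reactant end of the path: electronic energies, gas phase, geometries from B3LYP-D3(BJ)/def2-SVP throughout. From M06-2X/def2-TZVP to ωB97M-V/def2-TZVP this step's barrier goes from 23.4 kcal/mol to 24.9 kcal/mol: by +1.5 kcal/mol. For that change the class's median is +1.0 kcal/mol over 127 steps computed alike; eight of ten lie between +0.6 kcal/mol and +1.5 kcal/mol; this step lies at the upper edge of that span. On a next step computed alike the M06-2X/def2-TZVP barrier and the class's median together estimate the barrier that ωB97M-V/def2-TZVP would give, allowance 0.5 kcal/mol: the sum lay that near in eight of ten or more of the steps counted. With no median added, this step's two barriers, 23.4 kcal/mol and 24.9 kcal/mol, are 1.5 kcal/mol apart; adding the median gives 24.4 kcal/mol and leaves 0.5 kcal/mol: within the allowance. This step is itself among the 127 steps counted.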